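`[H]/N=[CH:2]\[C:4](C)(C)[CH2:6][NH:3]C`

Start with the bonds: N3-C2 forms, C4-C2 breaks and C6-N3 breaks, in this reaction: `[H]/N=[CH:2]\[C:4](C)(C)[CH2:6][NH:3]C>>C[C:4](C)=[CH2:6].[H]/N=[CH:2]\[NH:3]C`. A carbon-nitrogen bond forms, a carbon-carbon bond breaks, a carbon-nitrogen bond breaks and a carbon-carbon single bond becomes a double bond: this pattern the step shares with the other members of its class, steps that start from one molecule, all from two public data sets, all recomputed alike. Of a structure only the changing bonds, and which of them have an atom in common, decide on membership; 10 non-hydrogen atoms is the largest member's size.

What do you have at the start? You have one open-chain molecule, `[H]/N=[CH:2]\[C:4](C)(C)[CH2:6][NH:3]C`. At one end stands C2, a carbon that carries one hydrogen and a double bond to an imine nitrogen. C2 is joined to C4, a quaternary carbon with two methyl groups. C4 is joined to the methylene carbon C6, and C6 to N3, an amine nitrogen that bears one hydrogen and a methyl group. Which atoms react? Read them along the chain: C2, C4, C6, N3. At the saddle point these reacting atoms form a ring of four atoms. What do you get at the end? You get two molecules. One is isobutene, `[CH2:6]=[C:4](C)C`, where C4-C6 rises to a double bond, with C6 now a methylene end. The other is the amidine `[H]/N=[CH:2]\[NH:3]C`, where the new bond N3-C2 gives C2 a second nitrogen in place of C4.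

Geometries from B3LYP-D3(BJ)/def2-SVP; on them electronic energies in the gas phase, barriers from the minimum at the reactant end of the path. From M06-2X/def2-TZVP to ωB97M-V/def2-TZVP this step's barrier goes from 71.6 kcal/mol to 72.0 kcal/mol: by +0.4 kcal/mol. In its class, 419 steps computed alike, the same change comes to +0.1 kcal/mol in the median and to between -1.2 kcal/mol and +1.2 kcal/mol in eight of ten: this step lies inside that span. A small median move, +0.1 kcal/mol: the allowance is what to mind; take the barrier at M06-2X/def2-TZVP of a next step computed alike and add the median of its class; the barrier at ωB97M-V/def2-TZVP should lie within 1.3 kcal/mol of that: in the class itself that held for eight of ten or more of the steps. If nothing is added, this step's barrier at M06-2X/def2-TZVP is 0.4 kcal/mol off the one at ωB97M-V/def2-TZVP; the sum with the median, 71.7 kcal/mol, is 0.3 kcal/mol off, within the allowance. The 419 steps counted include this step.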